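We begin with the ring of six reacting atoms at the transition state of `C[CH:2]1C[C:6]1(C)[NH2:5].[H]/[N:8]=[N:7]/N>>[H]/[N:5]=[C:6](\C)C[CH:2](C)[N:7](N)[NH2:8]`: C2, C6, N5, H5, N8 and N7, in that order around the ring. Let us read the two partners off the board. The amine `C[CH:2]1C[C:6]1(C)[NH2:5]` is a three-membered carbon ring; C6 carries a methyl group and the amino nitrogen N5, C2 carries a methyl group, and an unlabelled methylene completes the ring between them. The partner `[H]/[N:8]=[N:7]/N` is a chain of three nitrogens with a double bond between N7 and N8, a hydrogen on N8 and an amino group on N7.

Now we walk round the six atoms. C2-C6 breaks, which opens the three-membered ring. C2-N7 forms. H5 leaves N5: N5-H5 breaks and N8-H5 forms. C6-N5 rises to a double bond and N7-N8 drops to a single bond. So two bonds form and two break in the same step, and the product `[H]/[N:5]=[C:6](\C)C[CH:2](C)[N:7](N)[NH2:8]` is an open chain with a carbon-nitrogen double bond at one end and, on C2, a nitrogen carrying two amino groups.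

We locate the saddle point and the minima on both sides by optimisation at B3LYP-D3(BJ)/def2-SVP, and every other level here is a single point on those geometries. What does each of the other levels do to the barrier, and how high does the barrier stand at each? Energies are given in electronic energy at B3LYP-D3(BJ)/def2-SVP in the gas phase, unless something else is named, and a barrier is counted from the separated molecules.

We begin with B3LYP/def2-SVP, and in the calculation, in electronic energy in the gas phase, the change from B3LYP-D3(BJ)/def2-SVP to B3LYP/def2-SVP//B3LYP-D3(BJ)/def2-SVP raises the barrier, counted from the separated molecules, by 8.1 kcal/mol. Next we turn to M06-2X/def2-TZVP, where, in electronic energy in the gas phase, the change from B3LYP-D3(BJ)/def2-SVP to M06-2X/def2-TZVP//B3LYP-D3(BJ)/def2-SVP raises the barrier, counted from the separated molecules, by 14.4 kcal/mol. We close the round with ωB97M-V/def2-TZVP, where, in electronic energy in the gas phase, the change from B3LYP-D3(BJ)/def2-SVP to ωB97M-V/def2-TZVP//B3LYP-D3(BJ)/def2-SVP raises the barrier, counted from the separated molecules, by 15.0 kcal/mol.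

That leaves the barriers themselves, and in the calculation the barrier in electronic energy above the separated molecules in the gas phase, always with the saddle point and the minima on both sides as optimised at B3LYP-D3(BJ)/def2-SVP, comes to 45.2 kcal/mol at B3LYP-D3(BJ)/def2-SVP, 53.3 kcal/mol at B3LYP/def2-SVP, 59.7 kcal/mol at M06-2X/def2-TZVP and 60.2 kcal/mol at ωB97M-V/def2-TZVP.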